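Let us put the forecaster's first thought on the board. The forecaster pictured a loss of dinitrogen in which the two carbons would meet while both carbon-nitrogen bonds let go. It reasoned that the substituents should make this a push-pull affair. In the forecaster's view the imine carbon would be the electrophilic partner, and the enamine carbon was thought to be the nucleophilic one that should attack it. The forecaster thought that the methyl group would add some donation. On the position of the transition state the forecaster argued from two sides. It reasoned that a very stable leaving molecule and a conjugated product should release a great deal of energy, which would pull the transition state toward the reactant side. It also reasoned that a four-centre arrangement would demand stretching of both carbon-nitrogen bonds, so the forecaster concluded that the transition state should be central. For the barrier the forecaster judged that such four-centre losses should be costly, but that polarization and the conjugation gained would bring the cost down considerably. For the geometry it expected the breaking bond at the imine carbon to be stretched well beyond a single bond, and it expected the new carbon-carbon contact to be long.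

Now we draw what we have ourselves. The reactant is `[H]\N=[CH:2]/[N:1]=[N:3]\[C:4](C)=C\N`, and the products are `[H]/N=[CH:2]\[C:4](C)=C\N` and `[N:1]#[N:3]`. Reading the drawings, C4-C2 forms, while C4-N3 breaks and C2-N1 breaks. The methyl group sits on C4, and C2 carries one hydrogen and the imine nitrogen. At the saddle point the reacting atoms C2, N1, N3 and C4 make a ring of four atoms.

The energies are electronic energies at B3LYP-D3/TZVP in the gas phase, each side as the set optimised it, each molecule on its own: the energies and the saddle point come from the RGD1 data set, which assigned the saddle point to this reaction with a trained classifier and reports no path followed from it at a DFT level. Ours are the bond orders (Wiberg, IAO basis) and the IAO charges, at B3LYP-D3(BJ)/def2-SVP on the set's geometries.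

We begin with the new carbon-carbon contact, and the optimised saddle point has C4-C2 at 1.80 Å at the transition state. On that distance, the forecast of 2.15 Å for C4-C2 was 0.35 Å too long. Next to it in the ring we find C2-N1 at 1.60 Å. The forecast of 1.95 Å for C2-N1 was 0.35 Å too long. For the two breaking bonds side by side, C4-N3 at the transition state, 1.76 Å, is longer than C2-N1, 1.60 Å. The bond orders say the same thing in their own currency: the bond order of C4-N3 at the transition state, 0.63, is smaller than that of C2-N1, 0.76. The nitrogen pair shows N3-N1 with a bond order of 2.12 at the transition state.

How far has each bond come in this one picture? In shares of the change, C4-C2 has made 57% of its change in bond order, and C2-N1 has made 35% of its change in bond order. For the third bond, C4-N3 has made 46% of its change in bond order. Over the set, the three forming and breaking bonds have made 46% of their change in bond order on average. The calculation also assigns a synchronicity of 0.88 at the transition state. Where the saddle point stands between the two sides: the blind forecast that the transition state would be central holds: the transition state is central.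

Now the energies, which we left until the geometry was on the board. Between reactant and products we have a reaction energy that comes to -58.0 kcal/mol. For the way back the calculation finds a 119.4 kcal/mol reverse barrier above the separate products. In the forward direction we write down a barrier above the reactant that comes to 61.4 kcal/mol. As for that height, the blind forecast of 32.0 kcal/mol for the barrier was 29.4 kcal/mol too low.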